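How high is the barrier for this step, and how far does that number differ from one level of theory to another?

Let us begin with the drawing, `c1ccc([C:7]#[N+:5][S-:8])cc1.C[C:6]#[C:3]Br>>C[c:6]1[c:7](-c2ccccc2)[n:5][s:8][c:3]1Br`. On the left stands `[S-:8][N+:5]#[C:7]c1ccccc1`: a phenyl ring sits on C7, C7 is triply bonded to N5, and S8 hangs on N5 at the end of the chain. Its partner `C[C:6]#[C:3]Br` carries a methyl group on C6 and a bromine on C3, with the triple bond running between C6 and C3. On the right, `C[c:6]1[c:7](-c2ccccc2)[n:5][s:8][c:3]1Br` keeps all three groups on those same carbons: phenyl on C7, methyl on C6, bromine on C3. Two bonds form: C7-C6 closes one side and S8-C3 closes the other, so the atoms C7, N5, S8, C3 and C6 make up a five-membered ring.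

As drawn, from left to right, this step is a 1,3-dipolar cycloaddition of a nitrile sulfide to an alkyne.

The calculation located the saddle point and the minima on both sides at B3LYP-D3(BJ)/def2-SVP. Every other level in this answer is a single point on those geometries. How high is the barrier at each level? What does going from the geometry's own level to each of the others do to the number? I will take the differences first and the barriers after them.

The setting, unless another is named: electronic energy, B3LYP-D3(BJ)/def2-SVP, the gas phase, with a barrier measured from the separated molecules.

Start with B3LYP/def2-SVP, whose basis set is that of the geometry's own level. With B3LYP-D3(BJ)/def2-SVP as the reference, B3LYP/def2-SVP//B3LYP-D3(BJ)/def2-SVP gives a barrier, counted from the separated molecules, that is 9.1 kcal/mol higher, in electronic energy in the gas phase. A new functional comes next, on two basis sets, and M06-2X/6-31G(d) is the first of the pair. With B3LYP-D3(BJ)/def2-SVP as the reference, M06-2X/6-31G(d)//B3LYP-D3(BJ)/def2-SVP gives a barrier, counted from the separated molecules, that is 4.5 kcal/mol higher, in electronic energy in the gas phase. The second of the pair is M06-2X/def2-TZVP. With B3LYP-D3(BJ)/def2-SVP as the reference, M06-2X/def2-TZVP//B3LYP-D3(BJ)/def2-SVP gives a barrier, counted from the separated molecules, that is 5.9 kcal/mol higher, in electronic energy in the gas phase. To close the series, with B3LYP-D3(BJ)/def2-SVP as the reference, ωB97M-V/def2-TZVP//B3LYP-D3(BJ)/def2-SVP gives a barrier, counted from the separated molecules, that is 3.5 kcal/mol higher, in electronic energy in the gas phase.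

Now for the barriers themselves, in that same order of levels. Keeping the structures of the saddle point and of the minima on both sides as B3LYP-D3(BJ)/def2-SVP gave them, the barrier in electronic energy above the separated molecules in the gas phase is 11.1 kcal/mol at B3LYP-D3(BJ)/def2-SVP, 20.2 kcal/mol at B3LYP/def2-SVP, 15.6 kcal/mol at M06-2X/6-31G(d), 17.0 kcal/mol at M06-2X/def2-TZVP and 14.6 kcal/mol at ωB97M-V/def2-TZVP.

What about the energy between the two sides of the step, in the same order? The geometry's own level comes to a reaction energy of -79.4 kcal/mol between the separate, relaxed molecules of the two sides, in electronic energy at B3LYP-D3(BJ)/def2-SVP in the gas phase. The next entry is a reaction energy of -69.4 kcal/mol between the separate, relaxed molecules of the two sides, in electronic energy at B3LYP/def2-SVP//B3LYP-D3(BJ)/def2-SVP in the gas phase. Then comes a reaction energy of -82.2 kcal/mol between the separate, relaxed molecules of the two sides, in electronic energy at M06-2X/6-31G(d)//B3LYP-D3(BJ)/def2-SVP in the gas phase. Its partner on the second basis set has a reaction energy of -79.3 kcal/mol between the separate, relaxed molecules of the two sides, in electronic energy at M06-2X/def2-TZVP//B3LYP-D3(BJ)/def2-SVP in the gas phase. The series ends with a reaction energy of -87.0 kcal/mol between the separate, relaxed molecules of the two sides, in electronic energy at ωB97M-V/def2-TZVP//B3LYP-D3(BJ)/def2-SVP in the gas phase.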